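Start with the bonds this step has to make and break, and read them off `C/[CH:6]=[CH:8]/[NH:5][C:3](N)=O>>[H]/[N:5]=[CH:8]/[CH:6](C)[C:3](N)=O`. Steps of two public data sets, computed anew, with the same pattern of forming, breaking and order-changing bonds between the same elements make up its class. Which bond has to be made? C3-C6 forms, a new carbon-carbon bond. Which has to be broken? N5-C3 breaks, the bond that ties the carbonyl carbon to the nitrogen on the propenyl side. Now look at what you start from. The molecule on the left is a urea. C3 bears a doubly bonded oxygen and an amino group, and its third bond runs to N5. N5 bears one hydrogen and carries a propenyl group, attached through C8. C8 bears one hydrogen and is double-bonded to C6, and C6 bears one hydrogen and a methyl group. Do any other bonds change? Two do, and neither of them forms or breaks outright: N5-C8 rises to a double bond and C8-C6 drops to a single bond. What travels, then? C3 travels, with its oxygen and its amino group, from N5 to C6, the carbon at the other end of the double bond. Which atoms take part? C3, N5, C8 and C6, and at the saddle point they form a ring of four atoms. What about the hydrogens? Each stays where it is: N5, C8 and C6 keep theirs. The methyl group and the amino group take part in none of these changes, and neither side carries a formal charge. Every atom on the left reappears on the right, and the step is an isomerisation. What is new in the product? An imine, with N5 still bearing its hydrogen, and a primary amide, whose C3 now stands on C6. Both barriers are electronic energies in the gas phase, counted from the minimum at the reactant end of the path, on geometries from B3LYP-D3(BJ)/def2-SVP. This step's barrier reads 69.9 kcal/mol at M06-2X/def2-TZVP and 67.7 kcal/mol at ωB97M-V/def2-TZVP, a move by -2.2 kcal/mol. Its class, 196 steps computed alike, has a median of -1.6 kcal/mol for that change, with eight of ten from -2.2 kcal/mol to 0.0 kcal/mol: this step lies at the lower edge of that span. A next step of this class computed alike: its barrier at M06-2X/def2-TZVP plus the class's median, give or take 1.6 kcal/mol, is what to expect at ωB97M-V/def2-TZVP: it held in eight of ten or more of these steps. This step's own sum, 68.3 kcal/mol, misses its barrier at ωB97M-V/def2-TZVP by 0.6 kcal/mol: within the allowance; with nothing added the two barriers lie 2.2 kcal/mol apart; this step is one of the 196 steps counted.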